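Look at what is drawn, here for the 1,3-dioxolan-2-yl member: `c1ccc([CH2:1][S:4][S@@:6](C2OCCO2)=[O:7])cc1>>C1COC([S:6][OH:7])O1.c1ccc([CH:1]=[S:4])cc1`. What sits on the reacting atoms? C1 carries a phenyl ring and H1, S4 links C1 to S6, and S6 carries the oxygen O7 and one further group. In this member that group is a five-membered ring of two oxygens and three carbons, and S6 is bonded to the ring carbon between the two oxygens. Now compare the other reactant, `[O:7]=[S@:6]([S:4][CH2:1]c1ccccc1)c1c(F)c(F)c(F)c(F)c1F`. The benzyl side is untouched, and S6 is now bonded directly to a benzene ring with five fluorines on it. The one change therefore sits on S6, an atom that loses a bond. Which bonds are involved? H1-O7 forms, H1-C1 and S4-S6 break, C1-S4 rises to a double bond, and S6-O7 drops to a single bond. The products of the first member are `OSC1OCCO1` and `S=Cc1ccccc1`.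

What might you guess from the structures alone? The forecaster reasoned that a withdrawing group on S6 would make O7 a poorer base. It expected the same withdrawal to weaken S4-S6 and to stabilise the departing fragment. The forecaster reasoned that this second effect would outweigh the first. The pentafluorophenyl group was thought to be the stronger withdrawer of the two. The forecaster concluded that the pentafluorophenyl member would have the lower barrier. It also guessed a size for the gap.

Unless something else is named, an energy here is an electronic energy at ωB97M-V/def2-TZVP on geometries from B3LYP-D3(BJ)/def2-SVP in the gas phase and a barrier is counted from the reactant at its lowest located minimum. The blind forecast that the pentafluorophenyl member would have the lower barrier does not hold: the barrier in electronic energy above the reactant at its lowest located minimum at ωB97M-V/def2-TZVP//B3LYP-D3(BJ)/def2-SVP in the gas phase for the 1,3-dioxolan-2-yl member, 26.8 kcal/mol, is lower than that for the pentafluorophenyl member, 28.3 kcal/mol. Turning to the size of the gap, the blind forecast of 2.5 kcal/mol for the gap by which the pentafluorophenyl member would lie below the other, both barriers taken in electronic energy above the reactant at its lowest located minimum at ωB97M-V/def2-TZVP//B3LYP-D3(BJ)/def2-SVP in the gas phase, came out 4.0 kcal/mol too large. Stated as one difference in the calculation, the barrier in electronic energy above the reactant at its lowest located minimum at ωB97M-V/def2-TZVP//B3LYP-D3(BJ)/def2-SVP in the gas phase of the 1,3-dioxolan-2-yl member lies 1.5 kcal/mol below that of the pentafluorophenyl member.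

Where should you look at the two transition states? Start at S6, the atom that carries the change. By bond order is meant the Wiberg bond order in the IAO basis, by charge the IAO charge, at B3LYP-D3(BJ)/def2-SVP. At this atom, the charge on S6 at the transition state of the pentafluorophenyl member, 0.76 e, is more positive than that at the transition state of the 1,3-dioxolan-2-yl member, 0.59 e.

What about the bonds? Take S4-S6 on that same sulfur, then H1-O7 on its oxygen, then H1-C1 at the benzylic carbon. The two members are about the same in the share of its change in bond order that H1-O7 has made, the share of its change in bond order that H1-C1 has made, the share of its change in bond order that S4-S6 has made, the charge on H1, the charge on C1, the charge on S4 and the charge on O7, all at the transition state.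

Now read each member on its own. At the transition state of the pentafluorophenyl member, H1-O7 and S4-S6 are about equally far along, and at the transition state of the pentafluorophenyl member, H1-C1 and H1-O7 are about equally far along. At the transition state of the 1,3-dioxolan-2-yl member, H1-C1 and H1-O7 are about equally far along. And where on the path do these saddle points stand? The transition state is central in both members.

Where does the step end? The reaction energy in electronic energy between the separate, relaxed molecules of the two sides at ωB97M-V/def2-TZVP//B3LYP-D3(BJ)/def2-SVP in the gas phase for the pentafluorophenyl member, 15.5 kcal/mol, is lower than that for the 1,3-dioxolan-2-yl member, 17.0 kcal/mol.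

And what do you see at the level of the geometries? The barrier in electronic energy above the reactant at its lowest located minimum at B3LYP-D3(BJ)/def2-SVP in the gas phase for the 1,3-dioxolan-2-yl member, 16.0 kcal/mol, is lower than that for the pentafluorophenyl member, 17.5 kcal/mol.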